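`C[C@@H:4]([F:1])[CH2:7][SiH3:5]`

Notes to self on a small silane. C4 carries the fluorine F1 and a methyl group. Its neighbour C7 is a methylene that carries the silyl group through Si5, so fluorine and silicon sit on adjacent carbons. The step as drawn is `C[C@@H:4]([F:1])[CH2:7][SiH3:5]>>C[CH:4]=[CH2:7].[F:1][SiH3:5]`. One molecule goes in and two come out. Si5-F1 forms, Si5-C7 and C4-F1 break, and C7-C4 rises to a double bond. The methyl group and the three hydrogens on silicon come through unchanged in their connections.

The step drawn here, read from left to right, is a four-centre beta-elimination of a 2-substituted ethylsilane.

What should this cost, going by the structures alone? The forecaster pictured a cyclic transition state in which F1 would swing toward Si5. It expected the silyl group to help with the positive character building at C4. The forecaster argued that the ring and a fluorine leaving a carbon with only partial cationic stabilisation would both push the barrier up. On the energy of the whole step, the forecaster reasoned that the silicon-fluorine bond would more than repay the lost carbon-fluorine bond. It thought the pi bond would roughly offset the lost silicon-carbon bond. The forecaster concluded that the step would be clearly downhill.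

Before any numbers, the convention: unless something else is named, an energy here is an electronic energy at ωB97M-V/def2-TZVP on geometries from B3LYP-D3(BJ)/def2-SVP in the gas phase, and a barrier is counted from the reactant at its lowest located minimum. For the bare climb, the calculation arrives at a 30.8 kcal/mol barrier in electronic energy above the reactant at its lowest located minimum at ωB97M-V/def2-TZVP//B3LYP-D3(BJ)/def2-SVP in the gas phase. The blind forecast of 33.0 kcal/mol for the barrier in electronic energy above the reactant at its lowest located minimum at ωB97M-V/def2-TZVP//B3LYP-D3(BJ)/def2-SVP in the gas phase came out 2.2 kcal/mol too high.

Now the kinds of energy, one at a time. Zero-point energy is the vibrational energy that a molecule keeps even in its lowest vibrational state. Bringing that term in first, going from electronic energy to electronic energy with zero-point energy at B3LYP-D3(BJ)/def2-SVP in the gas phase lowers the barrier, counted from the reactant at its lowest located minimum, by 1.5 kcal/mol. The climb then stands as a 29.3 kcal/mol barrier in electronic energy with zero-point energy above the reactant at its lowest located minimum at ωB97M-V/def2-TZVP//B3LYP-D3(BJ)/def2-SVP in the gas phase. Enthalpy is the next kind on the way: going from electronic energy to enthalpy at B3LYP-D3(BJ)/def2-SVP in the gas phase lowers the barrier, counted from the reactant at its lowest located minimum, by 1.6 kcal/mol. Its entry for this step is a 29.2 kcal/mol barrier in enthalpy above the reactant at its lowest located minimum at ωB97M-V/def2-TZVP//B3LYP-D3(BJ)/def2-SVP in the gas phase.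

Starting with the harmonic treatment, going from electronic energy to free energy (harmonic, 1 atm) at B3LYP-D3(BJ)/def2-SVP in the gas phase lowers the barrier, counted from the reactant at its lowest located minimum, by 1.3 kcal/mol. That treatment yields a 29.5 kcal/mol barrier in free energy (harmonic, 1 atm) above the reactant at its lowest located minimum at ωB97M-V/def2-TZVP//B3LYP-D3(BJ)/def2-SVP in the gas phase. Handling the low modes differently yields a 29.5 kcal/mol barrier in free energy (low modes after Grimme, 1 atm) above the reactant at its lowest located minimum at ωB97M-V/def2-TZVP//B3LYP-D3(BJ)/def2-SVP in the gas phase. Changing the standard state gives a 29.5 kcal/mol barrier in free energy (harmonic, 1 M) above the reactant at its lowest located minimum at ωB97M-V/def2-TZVP//B3LYP-D3(BJ)/def2-SVP in the gas phase in the one treatment and a 29.5 kcal/mol barrier in free energy (low modes after Grimme, 1 M) above the reactant at its lowest located minimum at ωB97M-V/def2-TZVP//B3LYP-D3(BJ)/def2-SVP in the gas phase in the other.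

Where does the count start? So far all these climbs share one zero. The path itself shows a 30.3 kcal/mol barrier in electronic energy above the minimum at the reactant end of the path at ωB97M-V/def2-TZVP//B3LYP-D3(BJ)/def2-SVP in the gas phase.

Last, where the step leads. The path ends with a reaction energy of -15.0 kcal/mol in electronic energy between the minima at the two ends of the path at ωB97M-V/def2-TZVP//B3LYP-D3(BJ)/def2-SVP in the gas phase. Another count is a reaction energy of -11.2 kcal/mol in electronic energy between the minima at the two ends of the path at B3LYP-D3(BJ)/def2-SVP in the gas phase. A third count is a reaction energy of -11.7 kcal/mol in electronic energy between the separate, relaxed molecules of the two sides at ωB97M-V/def2-TZVP//B3LYP-D3(BJ)/def2-SVP in the gas phase. The blind forecast of -22.0 kcal/mol for the reaction energy in electronic energy between the separate, relaxed molecules of the two sides at ωB97M-V/def2-TZVP//B3LYP-D3(BJ)/def2-SVP in the gas phase came out 10.3 kcal/mol too low.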